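What bonds change in the reaction `[N-:1]=[N+:5]=[O:4].CC(C)N1C(=O)[CH:3]=[CH:9]C1=O>>CC(C)N1C(=O)[C@@H:3]2[O:4][N:5]=[N:1][C@@H:9]2C1=O`, and how far and which way is its barrier corrected, with what margin for a further reaction of its class?

The bonds change in a ring of five reacting atoms at the saddle point: C3, O4, N5, N1 and C9. As drawn, from left to right, this step is a 1,3-dipolar cycloaddition of nitrous oxide to an alkene.

Nitrous oxide is a chain of three atoms, with N5 in the middle and N1 and O4 at the ends. As drawn, N5 carries a formal positive charge, N1 carries a formal negative charge and O4 carries none. A double bond links N5 to each end, and neither end bears a further atom.

The alkene partner is a maleimide. Its ring is five-membered as drawn, made up of the ring nitrogen, two carbonyl carbons, C3 and C9. An isopropyl group stands on the ring nitrogen. C3 and C9 are joined by a double bond. Each of them bears one hydrogen and one carbonyl carbon, and no other group stands on the alkene.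

Two bonds form between the molecules. O4-C3 forms at one alkene carbon, and N1-C9 forms at the other, while N5 binds to neither carbon. O4-N5 drops to a single bond, and C3-C9 drops to a single bond.

The product carries no formal charges. Its new ring runs from C3 through O4, N5, N1 and C9 back to C3, and it shares C3-C9 with the imide ring. Between its two nitrogens the new ring is drawn with a double bond. C3 now bears oxygen and C9 now bears nitrogen, and each is a stereocentre that keeps its hydrogen and its carbonyl carbon.

B3LYP-D3(BJ)/def2-SVP, gas phase, for energies, geometries and harmonic frequencies alike; in this class two molecules meet at the saddle point, and both barriers count from the separated molecules. Vibrations keep half a quantum each even at absolute zero: the zero-point energy; its change on the way to the saddle point goes into the barrier. A correction of +0.7 kcal/mol leads from 24.3 kcal/mol in electronic energy to 25.0 kcal/mol with zero-point energy. 76 reactions counted for the class: a median correction of +0.8 kcal/mol, four in five between +0.5 kcal/mol and +1.1 kcal/mol. A margin of 0.3 kcal/mol around the electronic barrier plus 0.8 kcal/mol took in at least four in five of these reactions: keep it for a further reaction. For this reaction the sum is 25.1 kcal/mol, the computed barrier 25.0 kcal/mol: a gap of 0.1 kcal/mol, inside the margin.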